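What barrier does the step `OC[C@@]1(C(=C([CH:9]=[CH2:5])C(C1)(C)C)/C(=C\C)CO)C.[O-:3][N+:7]#[C:1]c1ccc(F)cc1>>c1(ccc(F)cc1)[C:1]1[CH2:5][C@@H:9](C2=C(/C(=C\C)CO)[C@@](CC2(C)C)(C)CO)[O:3][N:7]=1` have, and how long are the new bonds C5-C1 and C9-O3 at its transition state?

Seeing these structures, the forecaster thought that the linear dipole would have to bend at C1 and at N7, and that this bending would be the chief cost of the step. The forecaster was shown the structures, the bonds that change, the method and what was asked, and no number. As drawn, the step is a cycloaddition of a nitrile oxide to a terminal alkene.

In the reactants, C5 and C9 make up the vinyl group, with C5 as its terminal methylene and C9 joined to the ring. C1 carries the fluorophenyl ring and is triply bonded to N7, which bears O3. In the product, C5-C1 and C9-O3 are new bonds, C5-C9 becomes single, and C1 and N7 are joined by a double bond. The atoms C5, C9, O3, N7 and C1 stand in one new ring. The substrate's other two carbon-carbon double bonds and its two hydroxymethyl groups are drawn unchanged in the product.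

The forecaster reasoned that conjugation of the vinyl group with the ring alkene should stabilise what develops at C9 and lower the barrier slightly. Against that, the forecaster argued that the diene should be twisted by the neighbouring gem-dimethyl carbon and the alkenyl substituent. Such a twist would limit the conjugation and hinder approach to C9. The forecaster judged that the para-fluorophenyl group should have little effect. For the transition state, the forecaster expected the contact at the unhindered terminus C5 to be the tighter of the two. The forecaster reasoned that C9-O3 should be the longer contact because it pictured C9 as hindered and conjugated. The forecaster assumed that a forming bond to oxygen would sit at a longer separation in any case.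

The neural network potential OrbMol v2 supplied coordinates and energies. The potential aims to copy ωB97M-V with def2-TZVPD. Energies and geometries both include a correction from a small network taught on like steps at the potential's target DFT level. Numbers mean gas-phase electronic energy, counted from the complex of the two partners.

The step comes out with a 22.7 kcal/mol barrier, and the blind forecast of 12.0 kcal/mol for the barrier turned out 10.7 kcal/mol too low. Across the whole step the calculation yields a -35.5 kcal/mol reaction energy from start to end of the path. The start is one located arrangement of the partners, in one conformer, which need not be the lowest.

Now the bonds. Wiberg bond orders and charges were computed with GFN2-xTB. For the bonds that the reactants bring, the calculation yields a bond order of 1.61 for C5-C9 at the saddle point, a bond order of 2.04 for C1-N7 and a bond order of 1.38 for N7-O3. The new bonds stand at a bond order of 0.29 for C5-C1 and a bond order of 0.15 for C9-O3. Between the two molecules, the substrate has given up electron density at the saddle point, and the fluorophenyl nitrile oxide has taken up electron density at the saddle point. The finished ring has a C5-C1 length of 1.51 Å at the end of the path and a C9-O3 distance of 1.46 Å at the end of the path.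

Now the lengths that the question asks for. The carbon-carbon contact shows a C5-C1 length of 2.14 Å in the transition structure; the forecast of 2.24 Å for C5-C1 came out 0.10 Å too long. On the oxygen side stands a C9-O3 distance of 2.39 Å in the transition state, and the guess of 2.44 Å for C9-O3 came out 0.05 Å too long. The drawing leaves out a hydrogen bond from a hydroxyl hydrogen of the substrate to O3, present at the start.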